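`[Pd+:3](<-[P:1](C(C)C)(C(C)C)C(C)C)([c:4]1cnc2c(c1NCC1CCN(C)CC1)nc(-c1ccccc1OC)[nH]2)<-[OH:6][B-:2]1([c:5]2ccc(cc2)F)OCCO1`

Pd3 keeps P1, C4 and O6 on both sides of the step, and O6 stays on B2 together with the glycol ring. The step is drawn here: `[Pd+:3](<-[P:1](C(C)C)(C(C)C)C(C)C)([c:4]1cnc2c(c1NCC1CCN(C)CC1)nc(-c1ccccc1OC)[nH]2)<-[OH:6][B-:2]1([c:5]2ccc(cc2)F)OCCO1>>[Pd:3](<-[P:1](C(C)C)(C(C)C)C(C)C)(<-[OH:6][B:2]1OCCO1)([c:5]1ccc(cc1)F)[c:4]1cnc2[nH]c(nc2c1NCC1CCN(CC1)C)-c1c(OC)cccc1`. In kind, the step is a transmetalation from a bound boronate. The phosphine is triisopropylphosphine, bound through P1. At the start, Pd3 bears a positive charge and holds the fused heteroaryl group at C4, while B2 bears a negative charge and holds O6, the glycol oxygens and a phenyl ring with fluorine opposite C5. The drawing leaves it out, but C5 bridges B2 and Pd3 from the start. A neural network potential named OrbMol v2 yielded the geometries and energies. The bond Pd3-C5 is completed, and C5-B2 is lost. At the end, both charges are gone, and Pd3 holds both aryl groups. Only this step of the coupling was computed, starting from the bound boronate.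

The forecaster saw a cationic palladium short of a full set of ligands, with a weak extra contact, and judged that much of the organising cost had already been paid, as the ipso carbon leaned on the metal opposite the phosphine, the small ring stood ready and no ligand had to leave. It pictured the fluoroaryl group sliding from boron to palladium while boron relaxed from tetrahedral toward trigonal, held by its oxygens. The fluorine was taken to blunt C5 slightly, yet the pull of the cationic metal and the anionic charge of the boronate outweighed that, leaving a modest barrier drawn mostly from strain in the small ring and from placing an aryl group opposite the phosphine. For the overall change it counted as gains the collapse of charge separation in the gas phase, a strong metal–aryl bond replacing a weak contact, and oxygen donation into boron. Against these it set a weaker donor at O6 and two strongly donating aryl groups side by side, and it still committed to a clearly downhill step. At the saddle point it pictured the forming bond almost finished and the breaking bond moderately stretched.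

Pd3-C5 moves from 2.35 Å through 2.15 Å at the saddle point to 2.04 Å. C5-B2 moves from 1.64 Å at the start to 2.00 Å in the transition structure. Around Pd3, C5 faces P1 and O6 faces C4 at the saddle point. At the start the angle C5-Pd3-O6 is 69°, at the transition state 79°, at the end 89°. At the start the total of the angles between the oxygens at B2 is 324°, at the transition state 342°, at the end 360°. Pd3-P1 is 2.27 Å at the start, 2.33 Å in the transition structure and 2.40 Å at the end, and Pd3-C4 stays at 2.00 Å throughout. The zero is the starting minimum, in gas-phase electronic energy, except where stated. The step passes through a saddle point 10.7 kcal/mol above the start in electronic energy. The barrier rests on a single initial conformer. The same path has a free energy barrier of 9.4 kcal/mol at 298 K (low modes treated after Grimme). The end lies 1.7 kcal/mol below the start in electronic energy. The potential mimics ωB97M-V in def2-TZVPD. The profile also holds a barrier of 12.4 kcal/mol in electronic energy for the way back. Each forecast value now stands beside the calculated one. On the climb, on the barrier in electronic energy the forecaster named 11.0 kcal/mol, which is 0.3 kcal/mol too high. The guess for end minus start in electronic energy, -9.0 kcal/mol, came out 7.3 kcal/mol too low. For the geometry, the guess for the forming bond at the transition state, 2.20 Å, turned out 0.05 Å too long, and for the breaking bond at the transition state the forecast came to 1.85 Å, 0.15 Å too short.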